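`C1[CH2:3]O[C@H:1]1[CH3:5]`

Let us draw the ring of atoms in which the bonds change, and count it round the board: C5, C1, the ring oxygen, C3, H3, and back to C5. That makes five atoms. All of them are already tied up in the reactant, `C1[CH2:3]O[C@H:1]1[CH3:5]`, a four-membered ether ring that carries a methyl group, C5, on C1. On the other side of the oxygen sits C3, a methylene carbon, and H3 is one of its hydrogens.

Now the bookkeeping. C5-C1 breaks, so the methyl carbon leaves the ring carbon. C3-H3 breaks, so the methylene carbon gives up a hydrogen. C5-H3 forms, and the departing carbon and that hydrogen go off as methane, `[CH4:5]`. What stays is `C1[CH:3]=[O+][CH-:1]1`, still a four-membered ring, drawn with a double bond from C3 to a positively charged oxygen and a negative formal charge on C1. Three bonds change, two broken and one made, and one molecule becomes two.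

What do we want to know? How high is the climb? Where along the way does the transition state lie? How far has each of the three bonds come when we get there? And does the path run in one go or does it pause?

We need conventions on the board: energies are given in electronic energy at B3LYP-D3(BJ)/def2-SVP in the gas phase, unless something else is named, and a barrier is counted from the minimum at the reactant end of the path. Also, the charges are IAO charges and the bond orders are of Wiberg's kind, in the IAO basis.

On the last question, the calculation gives a plain reply: the path has a single stage.

Let us walk along it and stop where the methyl carbon stands between its old partner and its new one. We look at three distances here, carbon to carbon, hydrogen to its old carbon, hydrogen to its new carbon. According to the calculation, 51% into the stretch of the path in which the bonds change, the electronic energy at B3LYP-D3(BJ)/def2-SVP in the gas phase stands at 93.3 kcal/mol above the minimum at the reactant end of the path; C5-H3 is 1.62 Å long (bond order 0.23), C5-C1 is 2.43 Å long (0.54), C3-H3 is 1.21 Å long (0.72).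

Next we look for the top. The calculation finds that the transition state lies at 59% of the stretch of the path in which the bonds change. Measured another way, judged by how far the bond changes have come, the transition state is central. What of the hydrogen, caught between two carbons? The bond orders say that at the transition state, C3-H3 and C5-H3 are about equally far along.

And the height? For the climb the calculation gives a barrier of 98.4 kcal/mol in electronic energy above the minimum at the reactant end of the path at B3LYP-D3(BJ)/def2-SVP in the gas phase. With energies redone on the same geometries, it gives a barrier of 102.8 kcal/mol in electronic energy above the minimum at the reactant end of the path at ωB97M-V/def2-TZVP//B3LYP-D3(BJ)/def2-SVP in the gas phase.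

Finally we go on to the product end and look at methane beside the ring it left, again through the same three distances: 98% into the stretch of the path in which the bonds change, the electronic energy at B3LYP-D3(BJ)/def2-SVP in the gas phase stands at 81.6 kcal/mol above the minimum at the reactant end of the path; C5-H3 is 1.11 Å long (bond order 0.90), C5-C1 is 2.81 Å long (0.04), C3-H3 is 1.97 Å long (0.07).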